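Looking at `CC[C:9](=[O:6])[CH:1](O)[OH:4]>>CC[CH:9]([OH:6])[C:1](O)=[O:4]`, what does making C9-H1 and O6-H4 and breaking C1-H1 and O4-H4 involve?

A carbon-hydrogen bond forms, a hydrogen-oxygen bond forms, a carbon-hydrogen bond breaks, a hydrogen-oxygen bond breaks, a carbon-oxygen single bond becomes a double bond and a carbon-oxygen double bond becomes a single bond: this pattern the step shares with the other members of its class, steps that start from one molecule, all from two public data sets, all recomputed at one level. In the steps of one class the same bonds change and the same ones share an atom; the members have at most 10 non-hydrogen atoms.

Let us go through the reactant patiently. It is one open-chain molecule of four carbons, and the two reacting carbons, C1 and C9, are neighbours. C9 is a ketone carbon: it carries an ethyl group, a double bond to O6, and C1. C1 carries H1, a hydroxyl group made up of O4 and H4, a second hydroxyl group with no label, and C9.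

Two hydrogens change partner in this step. H1 is bonded to C1 in the reactant; C1-H1 breaks and C9-H1 forms. H4 is bonded to O4; O4-H4 breaks and O6-H4 forms. C1-O4 rises to a double bond, and C9-O6 drops to a single bond. At the saddle point the reacting atoms form a ring of six atoms: C1, H1, C9, O6, H4 and O4.

The product is a carboxylic acid: C1 now bears a double bond to O4 beside the unlabelled hydroxyl group, and C9 now bears the former H1 and a hydroxyl group made up of O6 and the former H4.

B3LYP-D3(BJ)/def2-SVP for energies, geometries and harmonic frequencies alike, an ideal gas at 298.15 K and 1 atm; in this class one molecule passes through the saddle point, and barriers count from the minimum at the reactant end of the path. A free energy of activation holds more than the electronic barrier: the changes in zero-point energy and thermal enthalpy, and the entropy change times minus the temperature. This step's barrier goes from 39.8 kcal/mol in electronic energy to 36.9 kcal/mol in free energy: by -2.9 kcal/mol. 76 of this class's steps give a median correction of -3.2 kcal/mol; their middle four fifths span -4.3 kcal/mol to -2.5 kcal/mol; the step told here lies inside that range. An estimate for a further step of the class: its electronic barrier with 3.2 kcal/mol taken off, give or take 1.1 kcal/mol; at least four counted steps in five bear that out. Tried on this step: 39.8 kcal/mol with 3.2 kcal/mol taken off comes to 36.6 kcal/mol; the calculation gives 36.9 kcal/mol: 0.3 kcal/mol off, inside the margin.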